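Notes to self on the formyl shift, starting at the reactant end with every bond still as drawn. The reactant is `C[C:8](O)([O:6][CH:9]=O)[NH2:5]`. C8 is a carbon with four different neighbours: a methyl group, a hydroxyl group, the amino nitrogen N5 and the oxygen O6. O6 in turn carries the formyl carbon C9. The products are `C[C:8](O)=[O:6]` and `O=[CH:9][NH2:5]`, so the formyl group ends up on nitrogen and the rest leaves as the acid.

Bookkeeping from the drawings. N5-C9 forms. C9-O6 breaks. C8-N5 breaks. C8-O6 rises to a double bond. The four reacting atoms N5, C9, O6 and C8 make up a ring of four atoms at the transition state. Nothing else in the molecule changes its connections; the methyl and hydroxyl groups on C8 and the formyl oxygen on C9 are carried along as they are.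

Questions I want answered while walking the path. How high is the climb? Where on the path does the transition state lie? Do the three bonds that form or break change together or one after the other? How far has each come at the top?

Two conventions to fix for the rest of these notes. On energies, what follows is electronic energy at B3LYP-D3(BJ)/def2-SVP in the gas phase wherever nothing else is named, with each barrier counted from the minimum at the reactant end of the path. On bond orders, the bond orders are of Wiberg's kind, in the IAO basis.

The opening stop on the walk: look at the distance from the amino nitrogen to the formyl carbon, and at the two bonds that have to go. The calculation gives the following there: 26% into the stretch of the path in which the bonds change, the electronic energy at B3LYP-D3(BJ)/def2-SVP in the gas phase stands at 20.2 kcal/mol above the minimum at the reactant end of the path; N5-C9 is 2.02 Å long (bond order 0.24), C9-O6 is 1.48 Å long (0.82), C8-N5 is 1.47 Å long (0.95).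

Next thing to settle is the top of the path. According to the calculation, the transition state lies at 58% of the stretch of the path in which the bonds change, and judged by how far the bond changes have come, the transition state is central. For the climb itself the calculation gives a barrier of 34.0 kcal/mol in electronic energy above the minimum at the reactant end of the path at B3LYP-D3(BJ)/def2-SVP in the gas phase. Single points on the same geometries give a barrier of 34.7 kcal/mol in electronic energy above the minimum at the reactant end of the path at ωB97M-V/def2-TZVP//B3LYP-D3(BJ)/def2-SVP in the gas phase.

Now the question of together or in sequence. In the calculation, along the path the bonds change in one stage. Comparing the bonds at the top pair by pair, at the transition state, C9-O6 and N5-C9 are about equally far along, and N5-C9 is further along than C8-N5 at the transition state. The midpoints of the changes are worth noting too: N5-C9 reaches half of its change at 49% of the stretch of the path in which the bonds change, and C8-N5 reaches half of its change at 68% of that stretch.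

Last stop, beyond the top: look at what is left of the link from C8 to the nitrogen, and at how the formyl carbon now stands between N5 and O6. The calculation finds that 76% into the stretch of the path in which the bonds change, the electronic energy at B3LYP-D3(BJ)/def2-SVP in the gas phase stands at 25.4 kcal/mol above the minimum at the reactant end of the path; N5-C9 is 1.47 Å long (bond order 0.93), C9-O6 is 2.13 Å long (0.11), C8-N5 is 1.89 Å long (0.33).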